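Two rival paths leave one starting structure, `C/[CH:3]=[CH:5]/[CH2:1][CH2:7]/[CH:4]=[CH:8]/C1OCCO1`, and they make and break the same bonds. The molecule is a diene whose six reacting carbons run in a chain from C3 through C5, C1, C7 and C4 to C8. C3 carries a methyl group. C8 carries a five-membered ring with two oxygen atoms. C1 and C7 are two methylene carbons, bonded to each other in the middle of the chain.

On each path C3-C8 forms and C1-C7 breaks, in the same step. C5-C1 rises to a double bond, and so does C7-C4. C3-C5 drops to a single bond, and so does C4-C8. The new bond joins the carbon that bears the methyl group to the carbon that bears the oxygen ring, and each of these two carbons ends up carrying a vinyl group.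

What differs between the paths is the shape of their transition states. At the transition state the reacting atoms form a ring of six atoms on both; on one path that ring is a boat, on the other a chair. The boat path leads to `C=C[C@H](C)[C@@H](C=C)C1OCCO1` and the chair path to `C=C[C@H](C1OCCO1)[C@@H](C)C=C`. The labelled reactions, `C/[CH:3]=[CH:5]/[CH2:1][CH2:7]/[CH:4]=[CH:8]/C1OCCO1>>C[C@@H:3]([CH:5]=[CH2:1])[C@H:8](C1OCCO1)[CH:4]=[CH2:7]` and `C/[CH:3]=[CH:5]/[CH2:1][CH2:7]/[CH:4]=[CH:8]/C1OCCO1>>C[C@@H:3]([CH:5]=[CH2:1])[C@@H:8](C1OCCO1)[CH:4]=[CH2:7]`, give the two products the same configuration at C3 and opposite configurations at C8.

Three questions are open. How long are the forming bond and the breaking bond at each transition state? How high does each barrier stand above the shared reactant? And does any feature of the two transition states go with the barrier?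

Take the boat path. Here C3 and C8 have to come within bonding distance, and C1 and C7 have to part. Set against each other at the saddle point, C3-C8 at the boat transition state, 2.29 Å, and C1-C7, 2.32 Å, are about the same. A second measure of the same two bonds is the bond order. The bond orders are of Wiberg's kind, in the IAO basis, at B3LYP-D3(BJ)/def2-SVP. How much of its change has each bond made on this path? C3-C8 has made 39% of its change in bond order at the boat transition state, and C1-C7 has made 67% of its change in bond order. Put as a single statement, at the boat transition state, C1-C7 is further along than C3-C8.

The chair path runs through the same six reacting atoms in the other ring shape. At its saddle point, C3-C8 at the chair transition state, 2.12 Å, is shorter than C1-C7, 2.16 Å. For the same two bonds, C3-C8 has made 47% of its change in bond order at the chair transition state, and C1-C7 has made 58% of its change in bond order. Where does each saddle point stand between reactant and product? The transition state is central in both paths.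

With both saddle points described, the heights come next. What follows is electronic energy at ωB97M-V/def2-TZVP on geometries from B3LYP-D3(BJ)/def2-SVP in the gas phase wherever nothing else is named, with each barrier counted from the reactant at its lowest located minimum. In the calculation, from the chair path to the boat path the barrier in electronic energy above the reactant at its lowest located minimum at ωB97M-V/def2-TZVP//B3LYP-D3(BJ)/def2-SVP in the gas phase goes up by 7.8 kcal/mol, from 41.8 kcal/mol to 49.6 kcal/mol. On these barriers, the chair path is favoured over the boat path, of the paths computed. A second pair of barriers comes from the method that supplied the geometries: the barrier in electronic energy above the reactant at its lowest located minimum at B3LYP-D3(BJ)/def2-SVP in the gas phase on the boat path, 41.7 kcal/mol, is higher than that on the chair path, 35.8 kcal/mol. And the two products? The reaction energy in electronic energy between the separate, relaxed molecules of the two sides at ωB97M-V/def2-TZVP//B3LYP-D3(BJ)/def2-SVP in the gas phase on the chair path, 2.3 kcal/mol, and that on the boat path, 1.3 kcal/mol, are about the same.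

Now the two saddle points side by side, one bond at a time. For the forming bond, C3-C8 at the boat transition state, 2.29 Å, is longer than that bond at the chair transition state, 2.12 Å. In its bond order, the share of its change in bond order that C3-C8 has made at the chair transition state, 47%, is larger than that at the boat transition state, 39%. The breaking bond is the other question. Here the share of its change in bond order that C1-C7 has made at the boat transition state, 67%, is larger than that at the chair transition state, 58%. As a distance, C1-C7 at the boat transition state, 2.32 Å, is longer than that bond at the chair transition state, 2.16 Å.

Does the C1-C7 distance at the transition state go along with the barrier in this pair?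

In this pair the lower barrier in electronic energy above the reactant at its lowest located minimum at ωB97M-V/def2-TZVP//B3LYP-D3(BJ)/def2-SVP in the gas phase goes with the shorter C1-C7 distance at the transition state.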